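On seeing the two structures, the forecaster thought of a cycloaddition in which the furan ring supplies four carbons and the alkene supplies two. As drawn, partner A is `CO[c:5]1[cH:1][cH:3][cH:6]o1`, which bears C1, C3, C5 and C6, and partner B is `N#C/[CH:2]=[CH:9]/C#N`, which bears C2 and C9. The labelled reaction is `CO[c:5]1o[cH:6][cH:3][cH:1]1.N#C/[CH:2]=[CH:9]/C#N>>CO[C@@:5]12O[C@@H:6]([CH:3]=[CH:1]1)[C@@H:9](C#N)[C@@H:2]2C#N`. Two bonds form, C5-C2 and C6-C9. C1-C3 rises to a double bond in the product. C2-C9 drops to a single bond. The methoxy group stands on C5, and each alkene carbon carries a cyano group. The product is a bicycle with an oxygen bridge between C5 and C6.

The forecaster reasoned that the methoxy group would push electron density into the four-carbon unit and that the cyano groups would pull density out of the alkene. The pair was therefore expected to be well matched in its frontier orbitals. Against this, the forecaster argued that the furan would have to give up the stabilisation of its ring and that bringing two separate molecules together would cost entropy. The barrier in free energy was guessed with both considerations in mind.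

On the geometry, the forecaster reasoned that a donor on one terminus would concentrate the reactive orbital density on the other terminus, C6. It also thought that C5 would be reluctant to bind, since that atom was to become a quaternary carbon bearing oxygen. The bond at C6 was thus expected to be the more advanced of the two and the bond at C5 the longer one. The forecaster pictured the furan ring as still largely intact at the saddle point and concluded that the transition state would be early.

The optimised saddle point has its reacting atoms in a ring of six. At the methoxy-bearing terminus it shows C5-C2 at 2.49 Å at the transition state. For this distance, the forecast of 2.55 Å for C5-C2 is 0.06 Å longer than the calculated value and counts as a hit. At the unsubstituted terminus the geometry has C6-C9 at 1.87 Å. The forecast of 2.15 Å for C6-C9 is 0.28 Å longer than the calculated value.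

How far the bonding has come is a separate question from the distances. For what follows, the bond orders are of Wiberg's kind, in the IAO basis and the charges are IAO charges, at B3LYP-D3(BJ)/def2-SVP. By that count C5-C2 has made 24% of its change in bond order at the transition state, while C6-C9 has made 63% of its change in bond order. Over both, the two forming bonds have made 43% of their change in bond order on average. As to where the saddle point lies along the path, the blind forecast that the transition state would be early does not hold: this is a central transition state.

The movement of charge between the two molecules can be stated in the same scheme: partner A has given up 0.38 e of charge at the transition state. The orbital energies of the separate molecules give a gap of 2.3 eV from the HOMO of partner A to the LUMO of partner B at B3LYP-D3(BJ)/def2-SVP.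

There remains the height of the saddle point. Throughout, energies are given in free energy (low modes after Grimme, 1 M) at ωB97M-V/def2-TZVP//B3LYP-D3(BJ)/def2-SVP in the gas phase, unless something else is named, and a barrier is counted from the separated molecules. The calculation arrives at a barrier in free energy (low modes after Grimme, 1 M) above the separated molecules at ωB97M-V/def2-TZVP//B3LYP-D3(BJ)/def2-SVP in the gas phase that comes to 23.9 kcal/mol. Set against that figure, the blind forecast of 27.0 kcal/mol for the barrier in free energy (low modes after Grimme, 1 M) above the separated molecules at ωB97M-V/def2-TZVP//B3LYP-D3(BJ)/def2-SVP in the gas phase lies 3.1 kcal/mol over the calculated value.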